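A sceptic starts with the atoms. In `C[CH:3]=[N+:8]=[N-:2]` the carbon C3 carries a methyl group and a hydrogen, and N8 stands between it and the terminal N2. In `CC(C)(C)O/[CH:1]=[CH:7]/C` the carbon C1 carries the oxygen of a tert-butoxy group, and its double-bond partner C7 carries a methyl group. The whole step is drawn as `C[CH:3]=[N+:8]=[N-:2].CC(C)(C)O/[CH:1]=[CH:7]/C>>CC(C)(C)O[C@@H:1]1[N:2]=[N:8][C@H:3](C)[C@H:7]1C`. The step drawn here, read from left to right, is a 1,3-dipolar cycloaddition of a diazo compound to an alkene. Two bonds form, C3-C7 and N2-C1. C7-C1 drops to a single bond, and so does C3-N8. The product `C[C@@H]1[C@@H](C)N=N[C@H]1OC(C)(C)C` holds a ring of five atoms.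

One saddle point joins these structures, so what exactly is meant by its barrier? Which kind of energy is being quoted, and from which zero is it counted? Until both are named, any quoted figure stays open to challenge.

Unless something else is named, an energy here is an electronic energy at ωB97M-V/def2-TZVP on geometries from B3LYP-D3(BJ)/def2-SVP in the gas phase and a barrier is counted from the separated molecules. On that footing the saddle point carries a 16.5 kcal/mol barrier above the separated molecules, in electronic energy at ωB97M-V/def2-TZVP//B3LYP-D3(BJ)/def2-SVP in the gas phase. Is a motionless electronic energy the place to stop? With zero-point energy counted in, the step carries an 18.0 kcal/mol barrier above the separated molecules, in electronic energy with zero-point energy at ωB97M-V/def2-TZVP//B3LYP-D3(BJ)/def2-SVP in the gas phase. The next question concerns enthalpy, and the calculation finds a 17.2 kcal/mol barrier above the separated molecules, in enthalpy at ωB97M-V/def2-TZVP//B3LYP-D3(BJ)/def2-SVP in the gas phase. What does free energy make of the same saddle point? The harmonic treatment brings a 31.4 kcal/mol barrier above the separated molecules, in free energy (harmonic, 1 atm) at ωB97M-V/def2-TZVP//B3LYP-D3(BJ)/def2-SVP in the gas phase. A sceptic then asks how the low modes were handled. Treated after Grimme, they give a 31.6 kcal/mol barrier above the separated molecules, in free energy (low modes after Grimme, 1 atm) at ωB97M-V/def2-TZVP//B3LYP-D3(BJ)/def2-SVP in the gas phase.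

Which standard state was chosen? For molecules dissolved in a liquid, the standard state of a free energy is a fixed concentration of each species, the molar scale, in place of a fixed gas pressure. On the molar scale the harmonic treatment gives a 29.5 kcal/mol barrier above the separated molecules, in free energy (harmonic, 1 M) at ωB97M-V/def2-TZVP//B3LYP-D3(BJ)/def2-SVP in the gas phase. The Grimme treatment on that scale gives a 29.7 kcal/mol barrier above the separated molecules, in free energy (low modes after Grimme, 1 M) at ωB97M-V/def2-TZVP//B3LYP-D3(BJ)/def2-SVP in the gas phase.

Every figure so far starts from the separated molecules. Is that the only place where a count can begin? The two partners also form a complex, the minimum at the reactant end of the path. Counted from there, the step has a 21.5 kcal/mol barrier above the complex of the two partners, in electronic energy at ωB97M-V/def2-TZVP//B3LYP-D3(BJ)/def2-SVP in the gas phase. A free-energy count from the same zero brings a 24.2 kcal/mol barrier above the complex of the two partners, in free energy (low modes after Grimme, 1 atm) at ωB97M-V/def2-TZVP//B3LYP-D3(BJ)/def2-SVP in the gas phase. How far apart do the two zeros lie? Counted from the complex of the two partners the barrier in electronic energy at B3LYP-D3(BJ)/def2-SVP in the gas phase is 6.9 kcal/mol higher than counted from the separated molecules. The depth of the complex is no sharp number here: in a double-zeta basis close partners borrow each other's basis functions, and that lowers both the complex and the transition state by a few kcal/mol against the separated molecules.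

Where does the step lead? The path shows a -27.8 kcal/mol reaction energy between the minima at the two ends of the path, in electronic energy at B3LYP-D3(BJ)/def2-SVP in the gas phase. The step ends with a -36.4 kcal/mol reaction energy between the minima at the two ends of the path, in electronic energy at ωB97M-V/def2-TZVP//B3LYP-D3(BJ)/def2-SVP in the gas phase.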